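`O=S(=O)(c1ccccc1)[CH:3]=[N+:2]=[N-:4].FC(F)[C:8]#[CH:1]>>O=S(=O)(c1ccccc1)[C@H:3]1[N:2]=[N:4][C:8](C(F)F)=[CH:1]1`

`CC(=O)[CH:3]=[N+:2]=[N-:4].FC(F)[C:8]#[CH:1]>>CC(=O)[C@H:3]1[N:2]=[N:4][C:8](C(F)F)=[CH:1]1`

The two reactions shown share their class: either one, taken from left to right as drawn, is a 1,3-dipolar cycloaddition of a diazo compound to an alkyne.

One group separates the two reactions: the phenylsulfonyl member carries a phenylsulfonyl group where the acetyl member carries an acetyl group. On the left-hand side of each reaction stand two molecules. One is the diazo compound, a chain of C3, N2 and N4 in which C3 bears a hydrogen and the varied group, N2 has a formal positive charge and N4 a formal negative charge. The other, common to both members, is the alkyne, with a triple bond between C1 and C8, a hydrogen on C1 and a difluoromethyl group on C8. On the right-hand side stands a single molecule without formal charges, a ring of five atoms that runs from C3 through N2, N4, C8 and C1 back to C3. In both members two bonds form, C3-C1 and N4-C8. C3-N2 drops to a single bond, and C1-C8, triple on the left-hand side, is a double bond on the right-hand side. No bond between two labelled atoms is gone altogether. The varied group sits on C3 on both sides, on an atom whose bonds change. In the phenylsulfonyl member the sulfur atom is bonded to C3, with the phenyl ring one atom beyond it; in the acetyl member the carbonyl carbon is bonded to C3, with the oxygen and the methyl group one atom beyond it.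

The same structures, those optimised in the gas phase, are used in both media; the reaction energies compared are electronic ones, from the single level B3LYP-D3(BJ)/def2-SVP; which member has the lower, that is the more negative, reaction energy is said only for differences above 1.0 kcal/mol; either member's reaction energy is a difference between the separate, relaxed molecules of the two sides: right-hand side less left-hand side. Taken in the gas phase, the reaction energy is -60.8 kcal/mol in the phenylsulfonyl member's case and -49.7 kcal/mol in the acetyl member's; the phenylsulfonyl member's reaction energy is the lower of the two, by 11.1 kcal/mol. The phenylsulfonyl member has a reaction energy of -60.2 kcal/mol in a conductor-like polarizable continuum model of toluene, the acetyl member one of -49.4 kcal/mol; the difference comes to 10.8 kcal/mol, and the lower value belongs to the phenylsulfonyl member. The acetyl member's reaction energy less the phenylsulfonyl member's equals the energy of an exchange on paper, in which the acetyl member's reaction runs forwards and the phenylsulfonyl member's backwards. Putting the conductor-like model of toluene in place of the gas phase shifts the phenylsulfonyl member's reaction energy by +0.6 kcal/mol and the acetyl member's by +0.3 kcal/mol; with its sign, the difference is +11.1 kcal/mol before and +10.8 kcal/mol after the change, 0.3 kcal/mol apart. The count for this class covers 329 pairs built from 315 reactions: 0.3 kcal/mol is the median size of a difference's change, 0.5 kcal/mol that of a reaction energy's shift; in eight pairs out of ten the change is 0.8 kcal/mol or less; of 261 pairs with a lower member in the gas phase, that member is still the lower in the conductor-like model of toluene in 241, the other one in none, and the call is too close in 20; this pair was itself counted. Given a further pair from this class, the difference in the gas phase is kept as the estimate in the conductor-like model of toluene, with 0.8 kcal/mol either way covering eight cases out of ten; the lower member stays the lower in 241 of 261 pairs that can be ranked; one reaction energy alone shifts by 0.5 kcal/mol in the median, more than the 0.3 kcal/mol of a difference but short of double; the 0.8 kcal/mol reflects how the differences scatter, not how accurate the continuum model is. This pair: a change of 0.3 kcal/mol in the difference, within the 0.8 kcal/mol that covers eight pairs in ten; and the phenylsulfonyl member keeps the lower reaction energy from the gas phase to the conductor-like model of toluene.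

How often such an estimate holds was counted on some computed cases of the class; for further cases it may hold less often.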